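`CC(C)[C:1]#[N+:6][O-:3].C[C:2]([N+](=O)[O-])=[CH2:5]>>CC(C)[C:1]1=[N:6][O:3][CH2:5][C@@:2]1(C)[N+](=O)[O-]`

`CC(C)[C:1]#[N+:6][O-:3].C[C:2](F)=[CH2:5]>>CC(C)[C:1]1=[N:6][O:3][CH2:5][C@:2]1(C)F`

Each of the two reactions drawn here, read from left to right, is a 1,3-dipolar cycloaddition of a nitrile oxide to an alkene.

The one change between the two structures is the group on C2: a nitro group in the nitro member, a fluorine atom in the fluoro member. Everything else is shared. The dipole in both members is the same nitrile oxide, with an isopropyl group on C1 and the chain C1, N6, O3 carrying a formal plus charge on N6 and a minus charge on O3. The alkene in both members is a substituted propene: C2 carries a methyl group and the varied group, and C5 is the bare methylene end. Two bonds form, C1-C2 and O3-C5, and no bond breaks as drawn. C2-C5 drops to a single bond, and C1-N6, a triple bond in the nitrile oxide, is a double bond in the product. The varied group stands directly on C2, an atom of the new C1-C2 bond, and it is no part of the ring that closes. Each product is a five-membered ring of C1, N6, O3, C5 and C2, and C2 in that ring keeps both its methyl group and the varied group.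

All barriers here come from one level, B3LYP-D3(BJ)/def2-SVP, in the gas phase; both members' barriers are counted from the separated molecules; two barriers that lie 1.0 kcal/mol or less apart count as too close to call; each structure is optimised at B3LYP-D3(BJ)/def2-SVP, and the harmonic frequencies are computed on it at the same level; the free energies are for 298.15 K, each molecule taken as an ideal gas at 1 atm; from two separated molecules a barrier in free energy also counts the free motion that is lost when the two move as one at the saddle point, which the electronic energy leaves out.

The nitro member's barrier stands at 5.4 kcal/mol and the fluoro member's at 14.2 kcal/mol in electronic energy; the nitro member's is the lower by 8.8 kcal/mol.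

In free energy the barrier is 20.4 kcal/mol for the nitro member and 27.8 kcal/mol for the fluoro member; the nitro member's is the lower by 7.4 kcal/mol.

Going from electronic energy to free energy, the barrier of the nitro member moves by +15.0 kcal/mol, that of the fluoro member by +13.6 kcal/mol; the gap between the two, counted as the fluoro member's barrier less the nitro member's, changes from +8.8 kcal/mol to +7.4 kcal/mol, by 1.4 kcal/mol.

Taking the counted pairs of the class together, 781 pairs of 884 reactions, by size, the median move is 13.0 kcal/mol for a barrier and 0.4 kcal/mol for a gap, and eight gaps of ten move by 0.8 kcal/mol or less; the order that is called in electronic energy, in 445 pairs, stands in free energy in 367, is turned round in none and is too close to call in 78; the count takes in this pair too.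

If a further pair of this class is in question, the gap in free energy is usually found within 0.8 kcal/mol of the gap in electronic energy; the barriers themselves move at least twice as far: 13.0 kcal/mol in the median against 0.4 kcal/mol; how true the harmonic treatment is lies outside these numbers.

Here the gap moves by 1.4 kcal/mol, which is beyond the allowance of 0.8 kcal/mol; the nitro member has the lower barrier in electronic energy and in free energy alike: the order holds.

How often such an estimate holds was counted on some computed cases of the class; for further cases it may hold less often.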